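What is the barrier of the step below, and how does its number depend on what is quoted? The reaction as drawn is `c1coc(/[CH:3]=[CH:2]/[CH:8]=[CH2:6])c1.COC(=O)C[CH:1]=[O:4]>>COC(=O)C[C@@H:1]1[C@@H:3](c2ccco2)[CH:2]=[CH:8][CH2:6][O:4]1`. C3 carries a furan ring and is one end of the diene. C6, the other end, is a bare methylene group, and C2 and C8 between them carry only hydrogen. C1 is an aldehyde carbon, double-bonded to O4 and joined through a methylene group to a methyl ester. Two bonds form, C3-C1 and C6-O4, and the product has a six-membered ring. C2-C8 rises to a double bond. C3-C2, C8-C6 and C1-O4 each drop to a single bond.

The step drawn here, read from left to right, is a hetero-Diels-Alder reaction of a diene with a heterodienophile.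

The forecaster reasoned that the furan ring would push electron density toward C3. It thought that the ester group would make C1 more electrophilic. The forecaster judged that the carbonyl oxygen would be a poorer partner than a carbon end. It argued that the diene would have to pay for losing its conjugation with the furan ring. The forecaster reasoned that exchanging two pi bonds for two sigma bonds would release energy. It thought that the strong carbonyl pi bond and the lost conjugation would hold that release back.

Unless the sentence names something else, read every energy as electronic energy at ωB97M-V/def2-TZVP on geometries from B3LYP-D3(BJ)/def2-SVP in the gas phase and every barrier as measured from the separated molecules. The calculation gives a barrier of 23.5 kcal/mol at ωB97M-V/def2-TZVP//B3LYP-D3(BJ)/def2-SVP in the gas phase, in electronic energy, above the separated molecules. As to the height of this climb, the blind forecast of 26.0 kcal/mol for the barrier in electronic energy above the separated molecules at ωB97M-V/def2-TZVP//B3LYP-D3(BJ)/def2-SVP in the gas phase turned out 2.5 kcal/mol too high.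

The same saddle point can be quoted in other kinds of energy. Next in line is a barrier of 26.1 kcal/mol at ωB97M-V/def2-TZVP//B3LYP-D3(BJ)/def2-SVP in the gas phase, in electronic energy with zero-point energy, above the separated molecules. Then comes a barrier of 24.9 kcal/mol at ωB97M-V/def2-TZVP//B3LYP-D3(BJ)/def2-SVP in the gas phase, in enthalpy, above the separated molecules. The free energy of activation is the difference in Gibbs free energy between the saddle point and the separated reactants, at a chosen temperature and standard state. Its value here is a barrier of 40.4 kcal/mol at ωB97M-V/def2-TZVP//B3LYP-D3(BJ)/def2-SVP in the gas phase, in free energy (harmonic, 1 atm), above the separated molecules. Another treatment of the low modes yields a barrier of 41.1 kcal/mol at ωB97M-V/def2-TZVP//B3LYP-D3(BJ)/def2-SVP in the gas phase, in free energy (low modes after Grimme, 1 atm), above the separated molecules. The other standard state yields a barrier of 38.6 kcal/mol at ωB97M-V/def2-TZVP//B3LYP-D3(BJ)/def2-SVP in the gas phase, in free energy (harmonic, 1 M), above the separated molecules. With both choices made, the value is a barrier of 39.2 kcal/mol at ωB97M-V/def2-TZVP//B3LYP-D3(BJ)/def2-SVP in the gas phase, in free energy (low modes after Grimme, 1 M), above the separated molecules.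

The level of theory is the next question. Keeping the structures of the saddle point and of the minima on both sides as B3LYP-D3(BJ)/def2-SVP gave them, the barrier in electronic energy above the separated molecules in the gas phase is 17.5 kcal/mol at B3LYP-D3(BJ)/def2-SVP, 17.0 kcal/mol at B3LYP-D3(BJ)/6-31G(d), 20.2 kcal/mol at PBE0-D3(BJ)/def2-TZVP, 24.1 kcal/mol at ωB97X-D/6-311+G(d,p) and 23.5 kcal/mol at ωB97M-V/def2-TZVP. Each of these can be set against the level of the geometry. Going from B3LYP-D3(BJ)/def2-SVP to B3LYP-D3(BJ)/6-31G(d)//B3LYP-D3(BJ)/def2-SVP, in electronic energy in the gas phase, moves the barrier, counted from the separated molecules, by 0.5 kcal/mol: the two values count as about the same. Going from B3LYP-D3(BJ)/def2-SVP to PBE0-D3(BJ)/def2-TZVP//B3LYP-D3(BJ)/def2-SVP, in electronic energy in the gas phase, raises the barrier, counted from the separated molecules, by 2.7 kcal/mol. Going from B3LYP-D3(BJ)/def2-SVP to ωB97X-D/6-311+G(d,p)//B3LYP-D3(BJ)/def2-SVP, in electronic energy in the gas phase, raises the barrier, counted from the separated molecules, by 6.6 kcal/mol.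

The surroundings come last. The barrier, counted from the separated molecules, rises by 1.8 kcal/mol on the way from the gas phase into a conductor-like polarizable continuum model of toluene, at B3LYP-D3(BJ)/def2-SVP, in electronic energy. The barrier, counted from the separated molecules, rises by 2.4 kcal/mol on the way from the gas phase into the SMD (solvation model based on density) continuum model of toluene, at B3LYP-D3(BJ)/def2-SVP, in electronic energy. The barrier, counted from the separated molecules, rises by 3.3 kcal/mol on the way from the gas phase into a conductor-like polarizable continuum model of acetonitrile, at B3LYP-D3(BJ)/def2-SVP, in electronic energy. The barrier, counted from the separated molecules, rises by 3.5 kcal/mol on the way from the gas phase into the SMD (solvation model based on density) continuum model of acetonitrile, at B3LYP-D3(BJ)/def2-SVP, in electronic energy.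

The step leads to a reaction energy of -21.7 kcal/mol at ωB97M-V/def2-TZVP//B3LYP-D3(BJ)/def2-SVP in the gas phase, in electronic energy, between the minima at the two ends of the path. The geometry's own level gives a reaction energy of -16.1 kcal/mol at B3LYP-D3(BJ)/def2-SVP in the gas phase, in electronic energy, between the minima at the two ends of the path. The calculation adds a reaction energy of -25.1 kcal/mol at ωB97M-V/def2-TZVP//B3LYP-D3(BJ)/def2-SVP in the gas phase, in electronic energy, between the separate, relaxed molecules of the two sides. The blind forecast of -18.0 kcal/mol for the reaction energy in electronic energy between the separate, relaxed molecules of the two sides at ωB97M-V/def2-TZVP//B3LYP-D3(BJ)/def2-SVP in the gas phase turned out 7.1 kcal/mol too high.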